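`CC(C)[C:2]#[N+:3][O-:9].CS[CH:8]=[CH2:4]`

Two new bonds have to be made in this step: C2-C8 forms between the carbon of the nitrile oxide `CC(C)[C:2]#[N+:3][O-:9]` and the sulfur-bearing carbon of the alkene `[CH2:4]=[CH:8]SC`, and O9-C4 forms between the terminal oxygen and the methylene end. No bond of either molecule is given up altogether. As drawn, C2-N3 drops to a double bond and C8-C4 drops to a single bond, and the product `CS[C@@H:8]1[CH2:4][O:9][N:3]=[C:2]1C(C)C` is a ring of five members that carries the isopropyl group on C2 and the methylthio group on C8. At the saddle point the reacting atoms form a ring of five atoms. The labelled reaction is `CC(C)[C:2]#[N+:3][O-:9].CS[CH:8]=[CH2:4]>>CS[C@H:8]1[C:2](C(C)C)=[N:3][O:9][CH2:4]1`.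

How high is the barrier of this ring closure? The question is incomplete until three further ones are settled. From which starting point is the climb counted? With which level of theory are the fixed geometries evaluated? In which medium? A convention comes before any number: energies are given in electronic energy at ωB97M-V/def2-TZVP//B3LYP-D3(BJ)/def2-SVP in the gas phase, unless something else is named, and a barrier is counted from the separated molecules. Under that convention the calculation finds a barrier of 15.6 kcal/mol in electronic energy above the separated molecules at ωB97M-V/def2-TZVP//B3LYP-D3(BJ)/def2-SVP in the gas phase.

The starting point is taken up next. For two molecules that meet there is a second place from which to count. The same saddle point then has a barrier of 21.6 kcal/mol in electronic energy above the complex of the two partners at ωB97M-V/def2-TZVP//B3LYP-D3(BJ)/def2-SVP in the gas phase. At the level of the geometries themselves, counted from the complex of the two partners the barrier in electronic energy at B3LYP-D3(BJ)/def2-SVP in the gas phase is 8.7 kcal/mol higher than counted from the separated molecules. One caution: in a basis of this size each partner borrows the other's basis functions once the two are close, which lowers the complex and the transition state by a few kcal/mol against the separated molecules (basis-set superposition).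

The second matter is the level of theory, with every structure left as optimised. Side by side, the barrier in electronic energy above the separated molecules in the gas phase, always with the saddle point and the minima on both sides as optimised at B3LYP-D3(BJ)/def2-SVP, comes to 10.5 kcal/mol at B3LYP-D3(BJ)/def2-SVP, 9.3 kcal/mol at B3LYP-D3(BJ)/6-31G(d), 14.7 kcal/mol at M06-2X/6-31G(d), 18.2 kcal/mol at ωB97X-D/def2-TZVP and 15.6 kcal/mol at ωB97M-V/def2-TZVP. Each entry can also be stated as a displacement from the geometry's own level. For the other double-zeta basis, set against B3LYP-D3(BJ)/def2-SVP, B3LYP-D3(BJ)/6-31G(d)//B3LYP-D3(BJ)/def2-SVP lowers the barrier, counted from the separated molecules, by 1.2 kcal/mol, both in electronic energy in the gas phase. With a change of functional, set against B3LYP-D3(BJ)/def2-SVP, M06-2X/6-31G(d)//B3LYP-D3(BJ)/def2-SVP raises the barrier, counted from the separated molecules, by 4.2 kcal/mol, both in electronic energy in the gas phase. For the range-separated functional in the triple-zeta basis, set against B3LYP-D3(BJ)/def2-SVP, ωB97X-D/def2-TZVP//B3LYP-D3(BJ)/def2-SVP raises the barrier, counted from the separated molecules, by 7.7 kcal/mol, both in electronic energy in the gas phase.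

The medium remains, treated through continuum models of two solvents. For toluene, going from the gas phase to a conductor-like polarizable continuum model of toluene at B3LYP-D3(BJ)/def2-SVP, in electronic energy, raises the barrier, counted from the separated molecules, by 1.2 kcal/mol, while going from the gas phase to the SMD (solvation model based on density) continuum model of toluene at B3LYP-D3(BJ)/def2-SVP, in electronic energy, raises the barrier, counted from the separated molecules, by 1.7 kcal/mol. For acetonitrile, going from the gas phase to a conductor-like polarizable continuum model of acetonitrile at B3LYP-D3(BJ)/def2-SVP, in electronic energy, raises the barrier, counted from the separated molecules, by 2.2 kcal/mol, and going from the gas phase to the SMD (solvation model based on density) continuum model of acetonitrile at B3LYP-D3(BJ)/def2-SVP, in electronic energy, raises the barrier, counted from the separated molecules, by 2.1 kcal/mol.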